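The ring of `C[C:5]1=[C:8](C(F)(F)F)[CH2:7][C:1](=O)[O:4][CH2:9]1` has six members, and its substituents sit right on the atoms of interest. A methyl group stands on C5 and a trifluoromethyl group on C8, the two carbons that share the ring double bond. C8 is bonded to the methylene carbon C7, which leads to the carbonyl carbon C1. C5 is bonded to the methylene carbon C9, which leads to the ring oxygen O4, and O4 closes the ring at C1.

The step as drawn is `C[C:5]1=[C:8](C(F)(F)F)[CH2:7][C:1](=O)[O:4][CH2:9]1>>C[C:5]([C:8](C(F)(F)F)=[CH2:7])=[CH2:9].O=[C:1]=[O:4]`.

As drawn, from left to right, this step is a retro-hetero-Diels-Alder loss of carbon dioxide from a 3,6-dihydro-2-pyranone to a diene.

The drawing fixes the bookkeeping. C7-C1 and C9-O4 break. C7-C8 and C5-C9 rise to double bonds, C8-C5 drops to a single bond, and O4-C1 rises to a double bond. C1 leaves with both of its oxygens as `O=C=O`, and the six-membered ring is left behind as the open diene `C=C(C)C(=C)C(F)(F)F`.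

From these structures alone one would expect a single event. The forecaster reasoned that electrons would move around the ring in a cycle, so that one transition state with no intermediate should carry the whole ring opening in one stage. The height of that transition state was a separate question. The forecaster argued that a carbon-carbon bond and a carbon-oxygen bond would both have to stretch before the release of carbon dioxide paid back the cost. It expected the methyl group on C5 and the trifluoromethyl group on C8 to offset each other, leaving the barrier close to that of an unsubstituted case.

The two breaking bonds should also differ. The forecaster reasoned that the more polar C9-O4 would stretch ahead of C7-C1. It thought that negative charge would gather on the carboxylate fragment and positive charge on the allylic carbon portion. It expected C7-C1 to lag until the carboxylate unit straightened toward carbon dioxide. It pictured a transition state with both bonds partly broken and the diene partly formed, and it expected that point to sit roughly midway between reactant and products.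

Energies are given in electronic energy at B3LYP-D3(BJ)/def2-SVP in the gas phase, unless something else is named, and a barrier is counted from the minimum at the reactant end of the path. Throughout, bond orders are Wiberg bond orders in the IAO basis and charges are IAO charges.

On the climb, the pair to watch is C7-C1 and C9-O4, the two bonds that break. 23% into the stretch of the path in which the bonds change, the electronic energy at B3LYP-D3(BJ)/def2-SVP in the gas phase stands at 29.6 kcal/mol above the minimum at the reactant end of the path; C7-C1 is 1.56 Å long (bond order 0.90), C9-O4 is 1.85 Å long (0.72).

How high does the path go? The climb comes out as a 43.9 kcal/mol barrier in electronic energy above the minimum at the reactant end of the path at B3LYP-D3(BJ)/def2-SVP in the gas phase. Beside it stands a 50.1 kcal/mol barrier in electronic energy above the minimum at the reactant end of the path at ωB97M-V/def2-TZVP//B3LYP-D3(BJ)/def2-SVP in the gas phase. For the height, the blind forecast of 40.0 kcal/mol for the barrier in electronic energy above the minimum at the reactant end of the path at B3LYP-D3(BJ)/def2-SVP in the gas phase came out 3.9 kcal/mol too low.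

Where does the saddle point lie? The transition state comes at 53% of the stretch of the path in which the bonds change. The blind forecast that the transition state would be central holds: judged by how far the bond changes have come, the transition state is central.

What do the two breaking bonds look like at that place? 53% into the stretch of the path in which the bonds change, the electronic energy at B3LYP-D3(BJ)/def2-SVP in the gas phase stands at 43.9 kcal/mol above the minimum at the reactant end of the path; C7-C1 is 1.79 Å long (bond order 0.59), C9-O4 is 2.15 Å long (0.30). At the transition state, C9-O4 is further along than C7-C1.

Each breaking bond can also be dated on its own. C9-O4 is half changed at 43% of the stretch of the path in which the bonds change, and C7-C1 is half changed at 59% of that stretch. On the sequence, the blind forecast that C9-O4 would change before C7-C1 along the path holds: along the path C7-C1 lags behind C9-O4.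

The profile as a whole remains to be characterised. The forecast that the path would run in one stage holds: the path runs in one stage.

Past the saddle point, the thing to look at is what remains of the two bonds. 98% into the stretch of the path in which the bonds change, the electronic energy at B3LYP-D3(BJ)/def2-SVP in the gas phase stands at 20.7 kcal/mol above the minimum at the reactant end of the path; C7-C1 is 2.34 Å long (bond order 0.08), C9-O4 is 2.44 Å long (0.03). At 98% of that stretch the path is not yet at its end: the energy there lies 21.4 kcal/mol above the minimum at the product end of the path. The calculation gives a reaction energy of -0.7 kcal/mol in electronic energy between the minima at the two ends of the path at B3LYP-D3(BJ)/def2-SVP in the gas phase.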